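`C[N+:5]([CH-:9][C:7](C1CC1)=[CH2:8])=[CH2:2]`

The one bond I have to make is C2-C8, in `C[N+:5]([CH-:9][C:7](C1CC1)=[CH2:8])=[CH2:2]>>C[N:5]1[CH:9]=[C:7](C2CC2)[CH2:8][CH2:2]1`. C2 is the methylene end on the nitrogen N5, and C8 is the methylene end of the alkene. Nothing on the drawing breaks outright. N5-C2 drops to a single bond, C7-C8 drops to a single bond, and C9-C7 rises to a double bond. The product, `CN1C=C(C2CC2)CC1`, is a five-membered ring that still carries the three-membered ring as a substituent.

As drawn, from left to right, this step is a 1,5-electrocyclisation of a C-vinyl azomethine ylide.

Before planning around this step, I want to know what "the barrier" actually refers to, since one saddle point can be quoted in several ways. How high is it in bare electronic energy? Where does it land as each further kind of energy comes in? And where does the count start?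

Energies are given in electronic energy at ωB97M-V/def2-TZVP//B3LYP-D3(BJ)/def2-SVP in the gas phase, unless something else is named, and a barrier is counted from the reactant at its lowest located minimum. On that basis the calculation gives a 9.3 kcal/mol barrier in electronic energy above the reactant at its lowest located minimum at ωB97M-V/def2-TZVP//B3LYP-D3(BJ)/def2-SVP in the gas phase.

Zero-point energy comes in next, and with it the step shows a 9.0 kcal/mol barrier in electronic energy with zero-point energy above the reactant at its lowest located minimum at ωB97M-V/def2-TZVP//B3LYP-D3(BJ)/def2-SVP in the gas phase. Going from electronic energy to electronic energy with zero-point energy at B3LYP-D3(BJ)/def2-SVP in the gas phase moves the barrier, counted from the reactant at its lowest located minimum, by 0.3 kcal/mol, which counts as about the same. Enthalpy is the next kind on the list, with an 8.5 kcal/mol barrier in enthalpy above the reactant at its lowest located minimum at ωB97M-V/def2-TZVP//B3LYP-D3(BJ)/def2-SVP in the gas phase. Going from electronic energy to enthalpy at B3LYP-D3(BJ)/def2-SVP in the gas phase moves the barrier, counted from the reactant at its lowest located minimum, by 0.8 kcal/mol, which counts as about the same. For free energy in the harmonic treatment, I read a 9.9 kcal/mol barrier in free energy (harmonic, 1 atm) above the reactant at its lowest located minimum at ωB97M-V/def2-TZVP//B3LYP-D3(BJ)/def2-SVP in the gas phase. Going from electronic energy to free energy (harmonic, 1 atm) at B3LYP-D3(BJ)/def2-SVP in the gas phase moves the barrier, counted from the reactant at its lowest located minimum, by 0.6 kcal/mol, which counts as about the same.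

The harmonic picture can also be replaced for the soft vibrations. Grimme's treatment gives each vibration an entropy between that of a harmonic oscillator and that of a free rotor, closer to the rotor the softer the vibration, and it keeps zero-point energy and enthalpy harmonic. Free energy treated this way gives a 9.6 kcal/mol barrier in free energy (low modes after Grimme, 1 atm) above the reactant at its lowest located minimum at ωB97M-V/def2-TZVP//B3LYP-D3(BJ)/def2-SVP in the gas phase. Going from electronic energy to free energy (low modes after Grimme, 1 atm) at B3LYP-D3(BJ)/def2-SVP in the gas phase moves the barrier, counted from the reactant at its lowest located minimum, by 0.3 kcal/mol, which counts as about the same.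

The standard state is the remaining switch. In the harmonic treatment, the other standard state gives a 9.9 kcal/mol barrier in free energy (harmonic, 1 M) above the reactant at its lowest located minimum at ωB97M-V/def2-TZVP//B3LYP-D3(BJ)/def2-SVP in the gas phase. With the low modes after Grimme, it gives a 9.6 kcal/mol barrier in free energy (low modes after Grimme, 1 M) above the reactant at its lowest located minimum at ωB97M-V/def2-TZVP//B3LYP-D3(BJ)/def2-SVP in the gas phase.

Now the starting point. This step involves one molecule, so there are no separated partners to count from. The end of the path itself offers a zero of its own, and from there the calculation has a 9.3 kcal/mol barrier in electronic energy above the minimum at the reactant end of the path at ωB97M-V/def2-TZVP//B3LYP-D3(BJ)/def2-SVP in the gas phase.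

The step has a reaction energy in electronic energy between the minima at the two ends of the path at ωB97M-V/def2-TZVP//B3LYP-D3(BJ)/def2-SVP in the gas phase that comes to -45.8 kcal/mol.

The step also shows a reaction energy in electronic energy between the minima at the two ends of the path at B3LYP-D3(BJ)/def2-SVP in the gas phase that comes to -40.0 kcal/mol.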